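A: Here is the step: `c1cc([C:7]([CH2:5][C:6](=[O:3])[O-:8])=[O:1])ccn1>>[O:3]=[C:6]=[O:8].c1cc([C:7](=[CH2:5])[O-:1])ccn1`. The bond that has to go is C6-C5, and no bond is drawn as forming between separate atoms. C5-C7 rises to a double bond, C7-O1 drops to a single bond, and O8-C6 gains double-bond character. The negative charge is drawn on O8 on the left and on O1 on the right. As drawn, from left to right, this step is a loss of carbon dioxide from a beta-keto carboxylate.

B: C5 is the methylene carbon between C6 and C7, and C7 carries the nitrogen-bearing ring. What is open, then? How high does the saddle point stand above the reactant, in which kind of energy, and counted from where?

A: We need a convention before any number. The setting, unless another is named: electronic energy, ωB97M-V/def2-TZVP//B3LYP-D3(BJ)/ma-def2-SVP (with p functions on hydrogen), a conductor-like polarizable continuum model of water, with a barrier measured from the reactant at its lowest located minimum; the geometries were optimised in that medium too.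

B: And the barrier in that setting?

A: The calculation finds a 21.7 kcal/mol barrier at ωB97M-V/def2-TZVP//B3LYP-D3(BJ)/ma-def2-SVP (with p functions on hydrogen) in a conductor-like polarizable continuum model of water, in electronic energy, above the reactant at its lowest located minimum.

B: Take zero-point energy next.

A: That correction brings a 19.4 kcal/mol barrier at ωB97M-V/def2-TZVP//B3LYP-D3(BJ)/ma-def2-SVP (with p functions on hydrogen) in a conductor-like polarizable continuum model of water, in electronic energy with zero-point energy, above the reactant at its lowest located minimum.

B: Enthalpy?

A: Here the saddle point stands at a 19.7 kcal/mol barrier at ωB97M-V/def2-TZVP//B3LYP-D3(BJ)/ma-def2-SVP (with p functions on hydrogen) in a conductor-like polarizable continuum model of water, in enthalpy, above the reactant at its lowest located minimum.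

B: What comes next?

A: The free energy of activation is the difference in free energy between the saddle point and the reactant, each taken in the chosen standard state. For this saddle point it comes to an 18.5 kcal/mol barrier at ωB97M-V/def2-TZVP//B3LYP-D3(BJ)/ma-def2-SVP (with p functions on hydrogen) in a conductor-like polarizable continuum model of water, in free energy (harmonic, 1 atm), above the reactant at its lowest located minimum.

B: What happens with the treatment of the low modes?

A: Handled that way, the count gives an 18.9 kcal/mol barrier at ωB97M-V/def2-TZVP//B3LYP-D3(BJ)/ma-def2-SVP (with p functions on hydrogen) in a conductor-like polarizable continuum model of water, in free energy (low modes after Grimme, 1 atm), above the reactant at its lowest located minimum.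

B: And the standard state?

A: With the other standard state, the harmonic treatment gives an 18.5 kcal/mol barrier at ωB97M-V/def2-TZVP//B3LYP-D3(BJ)/ma-def2-SVP (with p functions on hydrogen) in a conductor-like polarizable continuum model of water, in free energy (harmonic, 1 M), above the reactant at its lowest located minimum. The low-mode treatment arrives at an 18.9 kcal/mol barrier at ωB97M-V/def2-TZVP//B3LYP-D3(BJ)/ma-def2-SVP (with p functions on hydrogen) in a conductor-like polarizable continuum model of water, in free energy (low modes after Grimme, 1 M), above the reactant at its lowest located minimum.

B: Every one of these starts at the reactant at its lowest located minimum. Is there another starting point?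

A: The minimum at the reactant end of the path is a starting point of its own. Counted from it, the computed figure is a 21.6 kcal/mol barrier at ωB97M-V/def2-TZVP//B3LYP-D3(BJ)/ma-def2-SVP (with p functions on hydrogen) in a conductor-like polarizable continuum model of water, in electronic energy, above the minimum at the reactant end of the path.

B: Where does the step lead?

A: It leads to `O=C=O` and `C=C([O-])c1ccncc1`. The step has a reaction energy of 17.4 kcal/mol at ωB97M-V/def2-TZVP//B3LYP-D3(BJ)/ma-def2-SVP (with p functions on hydrogen) in a conductor-like polarizable continuum model of water, in electronic energy, between the minima at the two ends of the path. The path also shows a reaction energy of 19.4 kcal/mol at B3LYP-D3(BJ)/ma-def2-SVP (with p functions on hydrogen) in a conductor-like polarizable continuum model of water, in electronic energy, between the minima at the two ends of the path.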